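`C1COC([C:8]#[N+:1][S-:4])O1.CC(C)(C)[C:6]#[CH:2]>>CC(C)(C)[c:6]1[c:8](C2OCCO2)[n:1][s:4][cH:2]1`

`C[C:8]#[N+:1][S-:4].CC(C)(C)[C:6]#[CH:2]>>CC(C)(C)[c:6]1[c:8](C)[n:1][s:4][cH:2]1`

Read from left to right, both reactions drawn here are of one class: each is a 1,3-dipolar cycloaddition of a nitrile sulfide to an alkyne.

The alkyne stays the same in both reactions: tert-butylacetylene, with the tert-butyl group on C6 and a hydrogen on the terminal carbon C2. The working part of the nitrile sulfide stays the same too: a chain of carbon C8, nitrogen N1 and sulfur S4, drawn with a triple bond C8-N1, a positive charge on N1 and a negative charge on S4. The bond changes are also shared. C8-C6 forms, and S4-C2 forms. Nothing is drawn as breaking outright; C8-N1 and C6-C2, both triple in the reactants, end up as ring bonds in the products.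

The one change is the group on C8. In the 1,3-dioxolan-2-yl member, C8 carries a saturated ring of two oxygens and three carbons, attached through the carbon between the two oxygens. In the methyl member, C8 carries a plain methyl group. Either way, the group sits directly on a reacting atom, one that gains a bond. Each product is an isothiazole, a five-membered ring of one sulfur, one nitrogen and three carbons. The tert-butyl group and the varied group stand on neighbouring ring carbons, and the ring carbon beside sulfur keeps its hydrogen.

The barriers are told at B3LYP-D3(BJ)/def2-SVP, in the gas phase, all of them; either member's barrier starts from the separated molecules; both kinds of energy rest on the geometries computed at B3LYP-D3(BJ)/def2-SVP, and the harmonic frequencies are computed there too; a gap is called only where it is larger than 1.0 kcal/mol; to get the zero-point-corrected energy, the harmonic vibrations' zero-point energy is added to the electronic energy.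

The 1,3-dioxolan-2-yl member's barrier stands at 8.3 kcal/mol and the methyl member's at 12.2 kcal/mol in electronic energy; the 1,3-dioxolan-2-yl member's is the lower by 3.9 kcal/mol.

The 1,3-dioxolan-2-yl member comes to a barrier of 9.2 kcal/mol in the zero-point-corrected energy, the methyl member to one of 13.1 kcal/mol: the 1,3-dioxolan-2-yl member has the lower one, by 3.9 kcal/mol.

The 1,3-dioxolan-2-yl member's barrier moves by +0.9 kcal/mol from electronic energy to the zero-point-corrected energy, the methyl member's by +0.9 kcal/mol: taken as the methyl member's barrier less the 1,3-dioxolan-2-yl member's, the gap is +3.9 kcal/mol before the change and after, no move to the tenth.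

Among 312 counted pairs that 247 reactions of the class form, the same change of the kind of energy moves a barrier by 0.4 kcal/mol in the median and a pair's gap by 0.1 kcal/mol, sizes without sign; eight of ten gaps move by 0.3 kcal/mol or less; counted over the 99 pairs whose gap is called in electronic energy: the same order in the zero-point-corrected energy in 96, the other order in none, too close to call in 3; this pair is among those counted.

With a further pair of the class in view, the gap in the zero-point-corrected energy is usually found within 0.3 kcal/mol of the gap in electronic energy; against a gap's 0.1 kcal/mol, a barrier's own median move is 0.4 kcal/mol: twice as much or more; these numbers are on the change of the kind of energy alone, not on how true the harmonic treatment is.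

This pair's gap moves by 0.0 kcal/mol, within the 0.3 kcal/mol that eight of ten keep; the order of the two holds, with the 1,3-dioxolan-2-yl member the lower in electronic energy as in the zero-point-corrected energy.

How often such an estimate holds was counted on some computed cases of the class; for further cases it may hold less often.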